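Which groups sit on the reacting atoms of `CC(=O)N(C)[C:2]1=[CH:8][C@H:7](C)[O:9][C:4](=O)[CH2:5]1`? The ring of this molecule has six atoms as drawn. Going around it, they are C2, C8, C7, O9, C4 and C5, with C5 joined back to C2. C2 carries an amide nitrogen, and that nitrogen bears a methyl group and an acetyl group. C2 is also one end of the ring double bond, and C8, the other end, bears one hydrogen. C7 stands next to C8 and is the stereocentre of the molecule, with one hydrogen and a methyl group on it. O9 is the ring oxygen and links C7 to C4. C4 is a carbonyl carbon, with a second oxygen doubly bonded to it outside the ring. C5 is a methylene group between C4 and C2. No atom in the drawing has a formal charge.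

What becomes of this ring? The reaction as drawn is `CC(=O)N(C)[C:2]1=[CH:8][C@H:7](C)[O:9][C:4](=O)[CH2:5]1>>CC(=O)N(C)[C:2](/[CH:8]=[CH:7]\C)=[CH2:5].O=[C:4]=[O:9]`.

As drawn, from left to right, this step is a retro-hetero-Diels-Alder loss of carbon dioxide from a 3,6-dihydro-2-pyranone to a diene.

Which bonds go? Two bonds break: C5-C4 and C7-O9. Both are single bonds of the ring, and each has C4 or O9 at one end. No pair of atoms gets a new bond in this step, and the ring is gone. One molecule becomes two.

What does C4 take with it? It departs with O9 and its carbonyl oxygen as `O=[C:4]=[O:9]`. O9-C4 rises to a double bond, and the carbon now has a double bond to each of its two oxygens.

What is left of the ring? The four carbons C5, C2, C8 and C7 stay joined in a chain, and they make up the diene `[CH2:5]=[C:2](/[CH:8]=[CH:7]\C)N(C)C(C)=O`. C5-C2 rises to a double bond. C8-C7 rises to a double bond. C2-C8 drops to a single bond, and it now links the two double bonds of the chain.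

What do these carbons bear in the diene? C5 is a methylene end with its two hydrogens. C2 keeps the amide nitrogen, with its methyl and acetyl groups, and is an inner carbon of the diene. C8 keeps its one hydrogen. C7 keeps its hydrogen and its methyl group and is a stereocentre no longer.

Where between this reactant and these two products does the saddle point lie?

Counted from the minimum at the reactant end of the path, the energies are electronic, at B3LYP-D3(BJ)/def2-SVP in the gas phase; how far a bond has come is measured by the share made of its change in Wiberg bond order from end to end of the path. The barrier comes to 36.1 kcal/mol, the reaction energy to +0.1 kcal/mol. The saddle point in numbers: C5-C4 1.68 Å (bond order 0.72) and C7-O9 2.29 Å (bond order 0.22). There the two breaking bonds have come 51% of their way on the mean; in its class, 409 steps computed alike, the median is 53% and eight of ten lie between 50% and 56%: this step lies at the lower edge of that span. These steps split at their median reaction energy, -0.4 kcal/mol: the half with the lower reaction energies has its saddle points at a median of 53%, the other half at 54%: in this class the two halves do not part clearly; this step is of the half with the higher reaction energies. Its class beside two others computed alike, in the order of their median reaction energies; each gives that median and the median of how far the bonds have come at the saddle points: a 1,3-dipolar cycloaddition of a nitrile imine to an alkyne, 149 steps: -107.9 kcal/mol, 15%; a transfer of two hydrogens from formic acid to an imine, drawn as one step, 37 steps: -17.3 kcal/mol, 50%; this step's class, 409 steps: -0.4 kcal/mol, 53%. Of every 100 steps of this step's class 0 have the bond in C5-C4's place further along at the saddle point, 100 the one in C7-O9's place, and in 0 the two are level or no call can be made; in this step C7-O9 is the further along.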